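`COC[S@:1](C)=O.Clc1ccc([C:5](=[O:8])[O:7][OH:2])cc1`

Start with the sulfoxide partner: S1 carries a methyl group, a methoxymethyl group and one doubly bonded oxygen. In the peracid, O2 carries H2 and is bonded to O7, and O7 is bonded to the carbonyl carbon C5. The carbonyl oxygen on C5 is O8, and C5 also stands on a benzene ring with a chlorine para to it. As drawn, the reaction is `COC[S@:1](C)=O.Clc1ccc([C:5](=[O:8])[O:7][OH:2])cc1>>COC[S@:1](C)(=O)=[O:2].Clc1ccc([C:5]([OH:8])=[O:7])cc1`.

The step drawn here, read from left to right, is an oxidation of a sulfoxide to a sulfone by a peracid.

Comparing the two sides, S1-O2 forms and H2-O8 forms, while O2-H2 breaks and O2-O7 breaks. O2 thus ends on S1, and H2 ends on O8. C5-O8 drops to a single bond, and O7-C5 rises to a double bond. So two bonds form, two break, and the carboxyl group of the product carries H2 on what was the carbonyl oxygen. The methyl and methoxymethyl groups stay on S1 on both sides, and the ring and its chlorine are unchanged.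

To follow these changes, two conventions are needed. The level is B3LYP-D3(BJ)/def2-SVP in the gas phase and the energies are given in electronic energy, unless something else is named; a barrier is counted from the complex of the two partners. Besides, the charges are IAO charges and the bond orders are of Wiberg's kind, in the IAO basis.

The atoms to watch are S1, O2 and O7, and then H2 and O8. In the calculation, at 25% of the stretch of the path in which the bonds change the electronic energy at B3LYP-D3(BJ)/def2-SVP in the gas phase is 9.4 kcal/mol above the complex of the two partners, with S1-O2 at 2.39 Å (bond order 0.12), H2-O8 at 1.75 Å (0.10), O2-H2 at 0.99 Å (0.75), O2-O7 at 1.53 Å (0.83).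

Where does the transition state lie? The transition state comes at 45% of the stretch of the path in which the bonds change. Judged by how far the bond changes have come at the transition state, 24% on average (under 40% early, over 60% late), the transition state is early; the per cent of the stretch says where it lies on the way, which is another measure.

How high does it stand? The calculation gives a 12.9 kcal/mol barrier in electronic energy above the complex of the two partners at B3LYP-D3(BJ)/def2-SVP in the gas phase. Beside it stands a 21.2 kcal/mol barrier in electronic energy above the complex of the two partners at ωB97M-V/def2-TZVP//B3LYP-D3(BJ)/def2-SVP in the gas phase.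

Which of the changing bonds has come furthest at the transition state? O2-O7 is further along than S1-O2 at the transition state. At the transition state, H2-O8 is less advanced than O2-O7, and at the transition state, O2-O7 is further along than O2-H2.

Do the bonds change together or one after the other? Along the path S1-O2 lags behind O2-O7, and along the path H2-O8 lags behind S1-O2. Along the path H2-O8 and O2-H2 change together. For the positions along the stretch, O2-O7 reaches half of its change at 48% of the stretch of the path in which the bonds change, and S1-O2 reaches half of its change at 65% of that stretch. On the hydrogen side, H2-O8 reaches half of its change at 89% of that stretch, and O2-H2 reaches half of its change at 90% of that stretch. Overall, the path has a single stage.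

Turn again to S1-O2 and O2-O7, and to the pair O2-H2 and H2-O8. Beyond the saddle point, at 51% of the stretch of the path in which the bonds change the electronic energy at B3LYP-D3(BJ)/def2-SVP in the gas phase is 12.6 kcal/mol above the complex of the two partners, with S1-O2 at 2.10 Å (bond order 0.38), H2-O8 at 1.69 Å (0.13), O2-H2 at 1.01 Å (0.73), O2-O7 at 1.84 Å (0.46).

At 51% of that stretch the path is not yet at its end: the energy there lies 76.2 kcal/mol above the minimum at the product end of the path. The step has a -63.6 kcal/mol reaction energy in electronic energy between the minima at the two ends of the path at B3LYP-D3(BJ)/def2-SVP in the gas phase. The def2-SVP basis is too small for the bonds of oxidised sulfur. B3LYP-D3(BJ)/def2-SVP puts this step's reaction energy too high: on the same geometries ωB97M-V/def2-TZVP gives -78.7 kcal/mol.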